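Which bonds have to be made and broken in `C[N@+:5](c1ccc(C#N)cc1)([CH2:2][C:7]#[CH:6])[O-:3]>>C[N:5](c1ccc(C#N)cc1)[O:3][CH:6]=[C:7]=[CH2:2]`?

The step drawn here, read from left to right, is a [2,3] shift of propargylamine N-oxides to O-allenyl hydroxylamines. The carbon-oxygen bond C6-O3 has to form, and the carbon-nitrogen bond C2-N5 has to break. The reactant is an amine oxide: N5 carries a formal positive charge and O3 a formal negative charge. N5 has four substituents: O3, a methyl group, a benzene ring with a cyano group para to N5, and the methylene carbon C2. From C2 the chain runs to C7, and a triple bond joins C7 to the terminal carbon C6, which bears one hydrogen. The five atoms O3, N5, C2, C7 and C6 make one open chain in the reactant, with O3 at one end and C6 at the other.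

The product has no formal charges. New in it are the C6-O3 bond and an allene unit: C6-C7 is a double bond, and C7-C2 rises to a double bond. N5 now bears O3, the methyl group and the ring; C6 bears O3 and one hydrogen; C2 is a terminal methylene carbon.

Gas phase, electronic energies, barriers from the reactant at its lowest located minimum; the geometries come from B3LYP-D3(BJ)/def2-SVP.

The barrier of this step: 22.8 kcal/mol at M06-2X/def2-TZVP; 21.8 kcal/mol at ωB97M-V/def2-TZVP; the move, -1.0 kcal/mol.

Computed alike, 36 steps of its class show a median move of -2.0 kcal/mol; between -2.7 kcal/mol and -1.0 kcal/mol fall eight of ten moves: this step lies at the upper edge of that span.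

What carries over to a next step computed alike is the barrier at M06-2X/def2-TZVP plus the class's median, with an allowance of 1.0 kcal/mol, as an estimate of the barrier at ωB97M-V/def2-TZVP: of the steps counted, eight of ten or more bear that out.

For this step the sum of 22.8 kcal/mol and the median is 20.8 kcal/mol; the barrier at ωB97M-V/def2-TZVP is 21.8 kcal/mol, 1.0 kcal/mol away, within the allowance; without the median the distance is 1.0 kcal/mol.

This step is itself among the 36 steps counted.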